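Question: how does the step `CC(C)/[C:4](=[CH:3]/[CH-:9][N+:8]#[C:5]C)[CH3:1]>>CC(C)[C:4](/[CH:3]=[CH:9]\[N:8]=[CH:5]\C)=[CH2:1]` run, from its bonds to its energy?

C4 carries an isopropyl group, the methyl carbon C1 and a double bond to C3. C3 is joined to C9, which bears the formal negative charge, and C9 is bonded to N8, which bears the formal positive charge and is triple-bonded to C5. C5 carries a methyl group of its own and has no hydrogen. The step drawn here, read from left to right, is a [1,6] shift of hydrogen from a methyl group, cis to the dipole on the far carbon of the vinyl group, to the nitrile carbon of a C-vinyl nitrile ylide, giving a 2-azatriene. H1 leaves C1 and lands on C5: H1-C5 forms and H1-C1 breaks. In the drawn product, C1-C4 rises to a double bond, C3-C9 rises to a double bond, C4-C3 drops to a single bond and N8-C5 drops to a double bond.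

What is open is how the saddle point shares H1 between the two carbons. In the calculation, the reactant has an H1-C1 distance of 1.11 Å at the reactant end of the path, and the product has an H1-C5 distance of 1.11 Å at the product end of the path. The optimised saddle point has lengths of 1.43 Å for H1-C5 and 1.30 Å for H1-C1 at the transition state. The motion across it comes with a single imaginary frequency of 1077i cm-1. Of the stretching of the two forming and breaking bonds in the imaginary mode, H1-C5 makes up 52%.

The charges are IAO charges and the bond orders are of Wiberg's kind, in the IAO basis, at B3LYP-D3(BJ)/def2-SVP. Which of the two bonds to H1 has come further? The saddle point carries an H1-C5 bond order of 0.39 at the transition state and an H1-C1 bond order of 0.54. H1-C5 has made 42% of its change in bond order, and H1-C1 has made 44% of its change in bond order. At the transition state, H1-C1 and H1-C5 are about equally far along. The step has a synchronicity of 0.99 at the transition state.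

And the chain of carbons and nitrogen around the hydrogen? Here the saddle point has a C1-C4 bond order of 1.25 at the transition state and a C3-C9 bond order of 1.31. Next to them stand a C4-C3 bond order of 1.52 and an N8-C9 bond order of 1.41.

Does the moving hydrogen change its charge on the way to the saddle point? It holds 0.13 e on H1 at the reactant end of the path and 0.13 e on H1 at the transition state. The carbon it leaves has -0.40 e on C1 at the reactant end of the path and -0.37 e on C1 at the transition state. The carbon it approaches has -0.04 e on C5 at the reactant end of the path and 0.03 e on C5 at the transition state.

Where between the two ends does the saddle point lie, and what shape has the path? The transition state is central, and along the path the bonds change in one stage.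

How high is the climb? Unless the sentence names something else, read every energy as electronic energy at ωB97M-V/def2-TZVP on geometries from B3LYP-D3(BJ)/def2-SVP in the gas phase and every barrier as measured from the reactant at its lowest located minimum. The calculation gives a barrier of 15.1 kcal/mol at ωB97M-V/def2-TZVP//B3LYP-D3(BJ)/def2-SVP in the gas phase, in electronic energy, above the reactant at its lowest located minimum.

Where does the step end? The path closes with a -26.5 kcal/mol reaction energy at ωB97M-V/def2-TZVP//B3LYP-D3(BJ)/def2-SVP in the gas phase, in electronic energy, between the reactant and the product, each at its lowest located minimum.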